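`C[C:5](C)=[S+:9][O-:3].CN(C)C(=O)C[C:2]#[CH:6]`

Start with the bonds that have to be made: C5-C2 and O3-C6 are the two new bonds in `C[C:5](C)=[S+:9][O-:3].CN(C)C(=O)C[C:2]#[CH:6]>>CN(C)C(=O)C[C:2]1=[CH:6][O:3][S:9][C:5]1(C)C`.

As drawn, from left to right, this step is a 1,3-dipolar cycloaddition of a sulfine (a thiocarbonyl oxide) to an alkyne.

Take the left side of that equation and go through it atom by atom with me. In the sulfine `C[C:5](C)=[S+:9][O-:3]` you see C5 carrying two methyl groups and double-bonded to S9. S9 holds the formal positive charge, and O3, bonded to S9, holds the formal negative charge. In the alkyne `[CH:6]#[C:2]CC(=O)N(C)C` the triple bond runs between C2 and C6. C6 carries the hydrogen, and C2 carries the methylene group that leads on to the dimethylamide group.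

Now the right side. The molecule `CN(C)C(=O)C[C:2]1=[CH:6][O:3][S:9][C:5]1(C)C` has a ring of five atoms as drawn, and you can walk round it: C2, C6, O3, S9, C5, and back to C2. C5-S9 drops to a single bond, and C2-C6 is a double bond in the ring. Check each atom in turn. O3 keeps S9 and gains C6. C5 keeps S9 and its two methyl groups and gains C2. C6 keeps its hydrogen, and C2 keeps its methylene group. You can read all of this off the drawing. What the drawing leaves open is the energy along the way.

So let us walk the path, with two conventions in hand: barriers are counted from the complex of the two partners; unless something else is named they are given in electronic energy, in the gas phase, at B3LYP-D3(BJ)/def2-SVP, and bond orders are Wiberg bond orders in the IAO basis and charges are IAO charges.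

Put your eye on C5 and C2, then on O3 and C6. In the calculation, at 2% of the stretch of the path in which the bonds change the electronic energy at B3LYP-D3(BJ)/def2-SVP in the gas phase is 14.0 kcal/mol above the complex of the two partners, with C5-C2 at 2.76 Å (bond order 0.05), O3-C6 at 2.39 Å (0.08).

Where does the transition state lie? On the computed path, the transition state lies at 39% of the stretch of the path in which the bonds change.

How high is it? The computed climb comes out as a 25.6 kcal/mol barrier in electronic energy above the complex of the two partners at B3LYP-D3(BJ)/def2-SVP in the gas phase. Beside it stands a 33.2 kcal/mol barrier in electronic energy above the complex of the two partners at ωB97M-V/def2-TZVP//B3LYP-D3(BJ)/def2-SVP in the gas phase.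

How far have the bond changes come at that point? Judged by how far the bond changes have come at the transition state, 32% on average (under 40% early, over 60% late), the transition state is early; the per cent of the stretch says where it lies on the way, which is another measure. The path runs in one stage.

Now look at the same two pairs of atoms once more, C5 with C2 and O3 with C6. Then, as computed, at 76% of the stretch of the path in which the bonds change the electronic energy at B3LYP-D3(BJ)/def2-SVP in the gas phase is 2.6 kcal/mol below the complex of the two partners, with C5-C2 at 1.96 Å (bond order 0.77), O3-C6 at 1.59 Å (0.89).

At 76% of that stretch the path is not yet at its end: the energy there lies 45.5 kcal/mol above the minimum at the product end of the path. The calculation finds a reaction energy in electronic energy between the minima at the two ends of the path at B3LYP-D3(BJ)/def2-SVP in the gas phase that comes to -48.1 kcal/mol. A basis as small as def2-SVP describes oxidised sulfur poorly. B3LYP-D3(BJ)/def2-SVP puts this step's reaction energy too low: on the same geometries ωB97M-V/def2-TZVP gives -39.5 kcal/mol.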